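In `CC(C)(c1ccc([N+](=O)[O-])cc1)[CH:6]=[O+:3][BH3-:7]>>CC(C)(c1ccc([N+](=O)[O-])cc1)[CH2:6][O:3][BH2:7]` one bond has to be made, H7-C6, and one has to be broken, B7-H7. As drawn, from left to right, this step is a hydride shift from boron to carbon in the Lewis adduct of a borane and a carbonyl compound. The reactant is one molecule, an adduct in which the carbonyl oxygen O3 is joined to the boron atom B7. O3 carries a double bond to C6 and a single bond to B7, and it bears a formal positive charge. B7 carries O3 and three hydrogens, one of which is H7, and it bears a formal negative charge. These two formal charges therefore stand on neighbouring atoms. C6 carries O3, one hydrogen and a quaternary carbon. That quaternary carbon holds two methyl groups and a six-membered benzene ring, and the ring has a nitro group para to the quaternary carbon. The nitro group, with its own pair of formal charges, lies outside the named atoms. B7 and C6 are both attached to O3 and have no bond to each other, so H7 has to travel from one neighbour of O3 to the other. C6-O3 drops to a single bond in the same step. B7-O3 is drawn as a single bond on both sides. No atom leaves the molecule. In the product, C6 is a methylene carbon bearing the former H7 and one other hydrogen, O3 is a neutral oxygen linking C6 and B7, and B7 is a neutral boron bearing two hydrogens. Barriers from the reactant at its lowest located minimum, in electronic energy, in the gas phase, on geometries optimised at B3LYP-D3(BJ)/def2-SVP. Between B3LYP-D3(BJ)/def2-SVP and ωB97M-V/def2-TZVP this step's barrier moves by -1.5 kcal/mol: from 14.7 kcal/mol to 13.2 kcal/mol. In its class, 30 steps computed alike, the same change comes to -1.6 kcal/mol in the median and to between -2.8 kcal/mol and -0.9 kcal/mol in eight of ten: this step lies inside that span. The barrier at B3LYP-D3(BJ)/def2-SVP with the class's median added came within 1.2 kcal/mol of the barrier at ωB97M-V/def2-TZVP in eight of ten or more of these steps: allow for as much on a next step of the class. On this step itself 14.7 kcal/mol with the median added gives 13.1 kcal/mol, 0.1 kcal/mol from the 13.2 kcal/mol at ωB97M-V/def2-TZVP: within that allowance.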